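Start with the groups on the reacting atoms, and read them off the reaction as drawn: `COC(=O)[N-:2]/[N+:5](C)=[N:8]/C.COC(=O)[CH:9]=[CH2:7]>>COC(=O)[N:2]1[N:5](C)[N:8](C)[CH2:7][C@@H:9]1C(=O)OC`. The step drawn here, read from left to right, is a 1,3-dipolar cycloaddition of an azimine to an alkene.

What sits on the azimine? Its chain of three nitrogens runs N2, N5, N8. N2 carries a methoxycarbonyl group and the formal negative charge. N5, the middle atom, carries a methyl group and the formal positive charge. N8 carries a methyl group of its own and is joined to N5 by a double bond.

And the alkene? You have two carbons joined by a double bond. C9 carries one hydrogen and a methoxycarbonyl group, and C7 is a methylene end.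

Which bonds change, and between which atoms? Follow the labels and you find that each end of the nitrogen chain takes one carbon of the alkene. N8-C7 forms, joining the methyl-bearing nitrogen to the methylene end. N2-C9 forms, joining the nitrogen with the methoxycarbonyl group to the carbon with the other methoxycarbonyl group. N8-N5 drops to a single bond, and C7-C9 drops to a single bond.

What is new in the product? You now have a five-membered ring of N2, N5, N8, C7 and C9, with no formal charge on any atom. The two methoxycarbonyl groups stand on neighbouring ring atoms, N2 and C9, and C9, now bearing a bond to N2, is drawn as a stereocentre.

In this class two molecules meet at the saddle point; its barriers here are measured from the separated molecules, at B3LYP-D3(BJ)/def2-SVP, on that level's own geometries and harmonic frequencies, each gas ideal at 1 atm, 298.15 K. The transition state computed for this step is the exo one. The Gibbs free energy of activation is the electronic barrier plus the changes in zero-point energy and thermal enthalpy, plus the entropy term, which is minus the temperature times the change in entropy. This step's barrier: 3.1 kcal/mol in electronic energy, 17.8 kcal/mol in free energy; the correction is +14.7 kcal/mol. Taken alone the entropy term amounts to +13.9 kcal/mol; joining two freely moving molecules into one unit at the saddle point trades translation and rotation for vibration. +15.4 kcal/mol is the median correction over 198 of the class's steps, and +14.1 kcal/mol to +16.4 kcal/mol holds four in five of them; the step told here lies inside that range. To estimate a further step of this class, add 15.4 kcal/mol to its electronic barrier and expect to be within 1.3 kcal/mol, as for at least four in five counted steps. Tried on this step: 3.1 kcal/mol and 15.4 kcal/mol add up to 18.5 kcal/mol; the calculation gives 17.8 kcal/mol: 0.7 kcal/mol off, inside the margin. With the geometries unchanged, a better level, ωB97M-V/def2-TZVP, gives this step an electronic barrier of 10.7 kcal/mol.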